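The structure is `[CH2:5]1[CH2:1][N:7]([CH2:4][C@H:6]([CH2:8]O)[CH2:3]1)[CH:2]1CCN(CC1)c1nc(Nc2ccc(cc2)Cl)c2c(cc(c(OC)c2)OC)n1`. From the methoxy groups on the benzo ring of the quinazoline, the path passes the ring carbon that carries the chloroanilino group and reaches the ring carbon between the ring nitrogens. That carbon bonds the nitrogen of a piperidine, and the far carbon of this piperidine, C2, bonds N7 of another piperidine. The step is a piperidine ring leaving its chair. The moving ring runs C1-C5-C3-C6-C4-N7 and closes through a bond from N7 to C1, and C6 carries C8, the carbon of a hydroxymethyl group. A neural network potential named OrbMol v2 provided the geometries and energies. C8 on C6 is axial and C2 on N7 is equatorial in the starting chair. The path starts from this chair, which need not be the lower one.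

The forecaster took the ring as a saturated amine ring and began from the parent cost of leaving a chair, paid in eclipsing along C1-C5, C5-C3 and C3-C6 as the torsions flattened. It judged that axial C8 added gauche strain, which the twist-boat could relieve by moving C8 to a pseudo-equatorial site. It then noted that axial C8 shared a face with the axial lone pair of N7, letting the hydroxyl donate a hydrogen bond to that nitrogen in the gas phase and stabilise the start, offsetting that relief. The contact was thought to survive in part in the twist-boat, with poorer geometry, as N7 could invert and C8 could swing. The piperidinyl group on N7, attached through C2, was taken to add little strain, its bulk costing a little as the region around N7 flattened, while the ring nitrogen trimmed the torsional costs near C1 and C4. Overall, the forecaster settled on a barrier near the parent value and a twist-boat well above the start.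

The potential was trained to match ωB97M-V with def2-TZVPD. From the chair the ring passes to a twist-boat. Counting starts at the first minimum, with gas-phase electronic energy. The step carries a barrier of 9.3 kcal/mol. The path started from one starting conformer. The guess of 10.5 kcal/mol for the barrier ended up 1.2 kcal/mol too high. The step ends 4.6 kcal/mol above its start. On the end minus the start the forecaster gave 5.2 kcal/mol, which is 0.6 kcal/mol too high. The twist-boat sits behind a return barrier of 4.7 kcal/mol. At the top the ring's puckering amplitude comes to 0.60 Å; it is 0.57 Å in the chair and 0.79 Å in the twist-boat. The sum of the three bond angles at N7 reads 335° at the top, against about 335° in the chair and about 340° in the twist-boat. This is the first leg of a ring inversion; the way on to the other chair was not computed.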